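Which bonds have to be made in `CO/[CH:5]=[CH:2]/CCC/[CH:8]=[CH:7]/[C:9](F)=[CH2:3]>>CO[C@H:5]1[CH2:3][C:9](F)=[CH:7][C@H:8]2CCC[C@@H:2]21`? Two bonds form, C3-C5 and C8-C2. None is drawn as breaking outright. Instead, C3-C9, C7-C8 and C5-C2 each drop to a single bond, and C9-C7 rises to a double bond.

As drawn, from left to right, this step is an intramolecular Diels-Alder reaction.

Look at what you start from: a methoxy group stands on C5, a fluorine stands on C9, and a chain of three methylene groups links C2 to C8. What do you have once both new bonds are made? A six-membered ring fused to a five-membered ring, with the fluorine on the one remaining double bond.

The saddle point of this step has a trans ring fusion. That saddle point and the minima on both sides were optimised at B3LYP-D3(BJ)/def2-SVP, and the other levels you meet here are single points on those geometries.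

So what is open? How high is the barrier at each level, and how far apart do the levels lie for this one saddle point? To begin, the level is B3LYP-D3(BJ)/def2-SVP in the gas phase, the energies are given in electronic energy and a barrier is counted from the reactant at its lowest located minimum, unless something else is named.

Start with the level that differs in its functional alone: in electronic energy in the gas phase, the change from B3LYP-D3(BJ)/def2-SVP to B3LYP/def2-SVP//B3LYP-D3(BJ)/def2-SVP raises the barrier, counted from the reactant at its lowest located minimum, by 7.5 kcal/mol. Now keep the functional and change the basis set: in electronic energy in the gas phase, the change from B3LYP-D3(BJ)/def2-SVP to B3LYP-D3(BJ)/def2-TZVP//B3LYP-D3(BJ)/def2-SVP raises the barrier, counted from the reactant at its lowest located minimum, by 3.4 kcal/mol.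

And the barriers themselves? In the calculation, on the geometries optimised at B3LYP-D3(BJ)/def2-SVP, the saddle point's and those of the minima on both sides, the barrier in electronic energy above the reactant at its lowest located minimum in the gas phase comes to 30.5 kcal/mol at B3LYP-D3(BJ)/def2-SVP, 38.0 kcal/mol at B3LYP/def2-SVP and 33.9 kcal/mol at B3LYP-D3(BJ)/def2-TZVP.

Now turn to the product end of the path. For the optimised structures, the calculation has a -28.3 kcal/mol reaction energy in electronic energy between the reactant and the product, each at its lowest located minimum at B3LYP-D3(BJ)/def2-SVP in the gas phase. With the functional changed, you get a -23.2 kcal/mol reaction energy in electronic energy between the reactant and the product, each at its lowest located minimum at B3LYP/def2-SVP//B3LYP-D3(BJ)/def2-SVP in the gas phase. With the basis set changed, you get a -23.0 kcal/mol reaction energy in electronic energy between the reactant and the product, each at its lowest located minimum at B3LYP-D3(BJ)/def2-TZVP//B3LYP-D3(BJ)/def2-SVP in the gas phase. Outside that comparison, ωB97M-V/def2-TZVP, which benchmarks usually find more accurate, gives this step a barrier of 35.9 kcal/mol and a reaction energy of -33.0 kcal/mol on the same geometries.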